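In `c1coc(/[C:6]([CH:11]=[CH2:3])=[CH:1]/[CH:9]=[CH:10]\[CH3:2])n1>>c1coc([C:6](=[CH:11]/[CH3:3])/[CH:1]=[CH:9]\[CH:10]=[CH2:2])n1`, the bond to be made is H2-C3 and the bond to be broken is H2-C2.

The step drawn here, read from left to right, is a [1,7]-sigmatropic hydrogen shift.

What is the reactant? In `[CH2:3]=[CH:11]/[C:6](=[CH:1]\[CH:9]=[CH:10]/[CH3:2])c1ncco1`, the seven carbons C2, C10, C9, C1, C6, C11 and C3 form an unbranched chain. It has three double bonds: C10-C9, C1-C6 and C11-C3. Its one substituent is an oxazole ring on C6, a five-membered ring with one oxygen and one nitrogen, bonded to C6 through the ring carbon that lies between those two atoms.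

What sits at each chain atom? C2 is a methyl end, bearing H2 and two further hydrogens. C3, at the other end, is a methylene carbon with two hydrogens. C10, C9, C1 and C11 bear one hydrogen each, and C6 bears none.

How is the chain drawn? Across C10-C9, C1 and C2 are cis. Across C1-C6, C9 and C11 are cis, so the oxazole ring is trans to C9.

What becomes of the chain between C2 and C3? Six carbon-carbon bonds change order. C2-C10 rises to a double bond, as do C9-C1 and C6-C11. C10-C9 drops to a single bond, as do C1-C6 and C11-C3. The oxazole ring has no bond that changes, and its bond to C6 is single on both sides of the reaction.

What is new in `[CH2:2]=[CH:10]/[CH:9]=[CH:1]\[C:6](=[CH:11]/[CH3:3])c1ncco1`? C3 is now a methyl end that bears the former H2, and C2 is a methylene end with two hydrogens. The oxazole ring is still on C6, which is now doubly bonded to C11. C1 and C3 are cis across C6-C11, and C6 and C10 are cis across C9-C1.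

B3LYP-D3(BJ)/def2-SVP for energies, geometries and harmonic frequencies alike, an ideal gas at 298.15 K and 1 atm; in this class one molecule passes through the saddle point, and barriers count from the reactant at its lowest located minimum.

A Gibbs free energy of activation adds to the electronic barrier the changes in zero-point energy, thermal enthalpy and, times minus the temperature, entropy.

The barrier goes from 22.1 kcal/mol in electronic energy to 21.4 kcal/mol in free energy: by -0.7 kcal/mol.

333 reactions of the class are counted: their median correction is -0.6 kcal/mol, and four of five run from -1.4 kcal/mol to 0.0 kcal/mol; here it lies inside that range.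

A margin of 0.8 kcal/mol around the electronic barrier less 0.6 kcal/mol took in at least four in five of these reactions: keep it for a further reaction.

For this reaction the median correction gives 21.5 kcal/mol, the computed barrier 21.4 kcal/mol: a gap of 0.1 kcal/mol, inside the margin.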